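Selenium carries a methyl group, an oxygen and a two-carbon chain in the reactant on the left of this reaction: `C[Se@@:5](=[O:2])[CH2:7][CH2:1]c1cccc(C#N)c1>>C[Se:5][OH:2].N#Cc1cccc([CH:1]=[CH2:7])c1`. The chain ends in a benzene ring, and the ring bears a cyano group.

As drawn, from left to right, this step is a selenoxide syn elimination.

What stands at each reacting atom in `C[Se@@:5](=[O:2])[CH2:7][CH2:1]c1cccc(C#N)c1`? Se5 bears the methyl group, O2 and C7, and it is drawn as a defined stereocentre. O2 is drawn doubly bonded to Se5 and bears nothing else. C7 is a methylene group between Se5 and C1. C1 is a second methylene group, and beside C7 it bears the benzene ring, H1 and one further hydrogen. The cyano group stands meta to C1 on the ring.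

Which parts keep their bonds as drawn? The methyl group on Se5, the further hydrogen on C1, the two hydrogens on C7, the benzene ring and the cyano group all do.

Which bonds are lost? Two bonds break, one at each carbon of the chain: H1-C1 at C1 and C7-Se5 at C7.

What is new on the right? One molecule is `C[Se:5][OH:2]`: H1-O2 forms, O2-Se5 drops to a single bond, O2 now bears the former H1 and Se5, and Se5 keeps its methyl group. The other is `[CH2:7]=[CH:1]c1cccc(C#N)c1`: C1-C7 rises to a double bond, C7 is a terminal methylene group, and C1 bears the benzene ring and one hydrogen.

On geometries from B3LYP-D3(BJ)/def2-SVP throughout: electronic energies in the gas phase, with barriers from the reactant at its lowest located minimum. +0.8 kcal/mol: by so much this step's barrier moves from B3LYP/def2-SVP, 17.1 kcal/mol, to B3LYP-D3(BJ)/def2-SVP, 17.9 kcal/mol. The class's own record, 62 steps computed alike: a median move of +0.7 kcal/mol, eight of ten from +0.1 kcal/mol to +1.1 kcal/mol: this step lies inside that span. For a next step of this class computed alike: add the class's median to the barrier at B3LYP/def2-SVP and allow for 0.6 kcal/mol: in eight of ten or more of these steps the sum lay that near the barrier at B3LYP-D3(BJ)/def2-SVP. For this step too the sum came within the allowance: 17.8 kcal/mol, 0.1 kcal/mol from its barrier at B3LYP-D3(BJ)/def2-SVP; with nothing added the two barriers lie 0.8 kcal/mol apart; this step is one of the 62 steps counted.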